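Notes on this one, starting with what sits at the reacting atoms in `COC(=O)[C@@]1(NC(C)=O)C[C@H:6]2[CH:3]=[CH:9][C@@H:4]1[C:2](=O)[O:5]2>>O=[C:2]=[O:5].COC(=O)[C@@]1(NC(C)=O)C[CH:6]=[CH:3][CH:9]=[CH:4]1`. C4 bears one hydrogen and is bonded to the carbonyl carbon C2, to the alkene carbon C9, and to the quaternary ring carbon that carries both the methyl ester group and the acetamido group. C6 bears one hydrogen and is bonded to the lactone oxygen O5, to the alkene carbon C3, and to a methylene group whose other end is that same quaternary carbon. The step drawn here, read from left to right, is a retro-Diels-Alder loss of carbon dioxide from the bicyclic adduct of a 2-pyrone and an alkene.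

The reactant is a bicycle with C4 and C6 as its bridgeheads. Three two-atom bridges join them: the lactone unit C2-O5, the alkene C3-C9, and the pair made of the quaternary carbon and the methylene group. Each of the three rings of the bicycle has six members as drawn; two of them hold the lactone, and the third is all carbon.

Two bonds break: C4-C2 and C6-O5. C2 and O5 leave as carbon dioxide, and O5-C2 rises to a double bond. C9-C3 drops to a single bond, while C4-C9 and C3-C6 each rise to a double bond. The organic product is a six-membered carbocycle with a conjugated diene. C4 and C6, stereocentres in the reactant, are now alkene carbons at the two ends of that diene, each bearing one hydrogen.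

On geometries from B3LYP-D3(BJ)/def2-SVP throughout: electronic energies in the gas phase, with barriers from the reactant at its lowest located minimum. From B3LYP-D3(BJ)/def2-SVP to ωB97M-V/def2-TZVP this step's barrier goes from 28.5 kcal/mol to 35.6 kcal/mol: by +7.1 kcal/mol. Over 244 steps of the class, computed alike, that change has a median of +6.9 kcal/mol; its middle eight tenths run from +6.3 kcal/mol to +7.3 kcal/mol: this step lies inside that span. With the median of the class added, the barrier at B3LYP-D3(BJ)/def2-SVP met the one at ωB97M-V/def2-TZVP within 0.6 kcal/mol in eight of ten or more of the counted steps; the same sum and allowance serve for a next step computed alike. Taken as it is, this step's barrier at B3LYP-D3(BJ)/def2-SVP misses the one at ωB97M-V/def2-TZVP by 7.1 kcal/mol; with the median added it reads 35.4 kcal/mol and misses by 0.2 kcal/mol: within the allowance. This step is one of the 244 steps counted.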